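Let us start with what is drawn. The diene `[CH2:4]=[CH:8]/[CH:7]=[CH:9]/Br` carries a bromine on its terminal carbon C9, and its other end, C4, is a plain methylene. The partner `[CH2:5]=[CH:2]C=O` has a formyl group on C2, and C5 is its methylene end. C4-C2 forms and C9-C5 forms, so a cyclohexene closes, `O=C[C@H:2]1[CH2:4][CH:8]=[CH:7][C@H:9](Br)[CH2:5]1`. In that ring C8-C7 rises to a double bond, while C4-C8, C7-C9 and C2-C5 each drop to a single bond. The path we look at is the exo one, with the aldehyde s-cis.

How high is the climb? The forecaster reasoned that the formyl group should pull the barrier below that of an unsubstituted pair. It thought that the bromine would change the electronics about equally in both directions. The forecaster judged the placement of formyl and bromine on the ring to be the poorer electronic pairing, and it expected a small penalty from that. It reasoned that the exo and s-cis arrangement would add further small increments. For the reaction energy, the forecaster argued that trading two pi bonds for two sigma bonds should release a good deal of energy, and that neither substituent should cost anything in the ring.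

Before any number we fix our convention: what follows is electronic energy at ωB97M-V/def2-TZVP on geometries from B3LYP-D3(BJ)/def2-SVP in the gas phase wherever nothing else is named, with each barrier counted from the separated molecules. For this saddle point we get a barrier in electronic energy above the separated molecules at ωB97M-V/def2-TZVP//B3LYP-D3(BJ)/def2-SVP in the gas phase that comes to 18.0 kcal/mol. On the height, the blind forecast of 19.0 kcal/mol for the barrier in electronic energy above the separated molecules at ωB97M-V/def2-TZVP//B3LYP-D3(BJ)/def2-SVP in the gas phase came out 1.0 kcal/mol too high, which counts as a hit. The product side shows a reaction energy in electronic energy between the separate, relaxed molecules of the two sides at ωB97M-V/def2-TZVP//B3LYP-D3(BJ)/def2-SVP in the gas phase that comes to -48.2 kcal/mol. The blind forecast of -36.0 kcal/mol for the reaction energy in electronic energy between the separate, relaxed molecules of the two sides at ωB97M-V/def2-TZVP//B3LYP-D3(BJ)/def2-SVP in the gas phase came out 12.2 kcal/mol too high.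

Now we walk through the kinds of energy for the same saddle point. With the vibrational ground level included we have a barrier in electronic energy with zero-point energy above the separated molecules at ωB97M-V/def2-TZVP//B3LYP-D3(BJ)/def2-SVP in the gas phase that comes to 20.1 kcal/mol. Next comes a barrier in enthalpy above the separated molecules at ωB97M-V/def2-TZVP//B3LYP-D3(BJ)/def2-SVP in the gas phase that comes to 19.1 kcal/mol. The free energy of activation is the free energy of the transition state minus that of the chosen starting point, and it is the quantity that enters a rate constant. Here we write down a barrier in free energy (harmonic, 1 atm) above the separated molecules at ωB97M-V/def2-TZVP//B3LYP-D3(BJ)/def2-SVP in the gas phase that comes to 33.0 kcal/mol. Treating the low modes differently leaves us with a barrier in free energy (low modes after Grimme, 1 atm) above the separated molecules at ωB97M-V/def2-TZVP//B3LYP-D3(BJ)/def2-SVP in the gas phase that comes to 33.4 kcal/mol. Changing the standard state, we arrive at a barrier in free energy (harmonic, 1 M) above the separated molecules at ωB97M-V/def2-TZVP//B3LYP-D3(BJ)/def2-SVP in the gas phase that comes to 31.1 kcal/mol.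

What remains is the starting point of the count. The two partners can form a complex, and from there we find a barrier in electronic energy above the complex of the two partners at ωB97M-V/def2-TZVP//B3LYP-D3(BJ)/def2-SVP in the gas phase that comes to 18.2 kcal/mol. The same zero in free energy yields a barrier in free energy (harmonic, 1 M) above the complex of the two partners at ωB97M-V/def2-TZVP//B3LYP-D3(BJ)/def2-SVP in the gas phase that comes to 22.6 kcal/mol.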